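In this step, which moves sooner: the bond that breaks or the bond that forms?

The step as drawn is `CC(=O)OC[S@@:3](=O)[O:2][CH2:6][CH:1]=[CH2:5]>>CC(=O)OC[S@:3](=O)([CH2:5][CH:1]=[CH2:6])=[O:2]`.

The step drawn here, read from left to right, is a [2,3] rearrangement of an allyl sulfinate to an allyl sulfone.

What do the structures demand? In the reactant, S3 carries one doubly bonded oxygen, a methylene linked to the ester group, and O2. O2 ties S3 to the three-carbon chain through C6, and the double bond of that chain lies between C1 and C5. In the product, C5 is the carbon bonded to S3, and O2 is doubly bonded to S3. One bond forms, C5-S3, and one breaks, C6-O2. C5-C1 drops to a single bond, C1-C6 rises to a double bond, and O2-S3 rises to a double bond. The ester group sits outside this set of atoms, on the methylene next to S3.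

How long are the two reacting bonds at the saddle point? There the reacting atoms form a ring of five atoms. The optimised structure has C5-S3 at 2.54 Å and C6-O2 at 2.07 Å at the transition state. For scale, the path has C6-O2 at 1.43 Å at the reactant end of the path and C5-S3 at 1.83 Å at the product end of the path.

How far has each bond come? By bond order is meant the Wiberg bond order in the IAO basis, by charge the IAO charge, at B3LYP-D3(BJ)/def2-SVP. C6-O2 has covered 63% of the way to its product bond order at the transition state, with a C6-O2 bond order of 0.36. C5-S3 has covered 28% of the way to its product bond order, with a C5-S3 bond order of 0.21. Side by side, at the transition state, C5-S3 is less advanced than C6-O2.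

Which bond carries the motion across the saddle point? The structure has a single imaginary frequency of 323i cm-1. C6-O2 makes up 84% of the stretching of the two forming and breaking bonds in the imaginary mode. Along the path as a whole, along the path C6-O2 changes before C5-S3.

Where between reactant and product does this point lie? On average the two forming and breaking bonds stand at 45% of their change in bond order at the transition state, and the saddle point is central. Is there any halt on the way? In the calculation, the path has a single stage.

What happens to the charge on the atoms at the oxygen end? O2 carries -0.58 e on O2 at the reactant end of the path and then -0.75 e on O2 at the transition state. S3 carries 1.22 e on S3 at the reactant end of the path and then 1.40 e on S3 at the transition state.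

How high is the climb? Energies are given in electronic energy at M06-2X/def2-TZVP//B3LYP-D3(BJ)/def2-SVP in the gas phase, unless something else is named, and a barrier is counted from the reactant at its lowest located minimum. The calculation arrives at a barrier in electronic energy above the reactant at its lowest located minimum at M06-2X/def2-TZVP//B3LYP-D3(BJ)/def2-SVP in the gas phase that comes to 36.2 kcal/mol.

What does a continuum of acetonitrile do to that climb? The barrier, counted from the reactant at its lowest located minimum, falls by 2.9 kcal/mol on the way from the gas phase into a conductor-like polarizable continuum model of acetonitrile, at B3LYP-D3(BJ)/def2-SVP, in electronic energy.

Where does the step end? It closes with a -10.8 kcal/mol reaction energy in electronic energy between the reactant and the product, each at its lowest located minimum at M06-2X/def2-TZVP//B3LYP-D3(BJ)/def2-SVP in the gas phase.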